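Student: In `[H]/N=[CH:4]/[O:5][C:3](C)=[C:7]=C>>[H]/N=[CH:4]/[C:7](=C)[C:3](C)=[O:5]`, which bonds have to be made and broken?

Tutor: The bond to make is C7-C4, and the bond to break is C4-O5. Sorted by what happens to the bonds, this step stands with steps that start from one molecule, from a public data set, recomputed at one level, in which likewise a carbon-carbon bond forms, a carbon-oxygen bond breaks, a carbon-oxygen single bond becomes a double bond and a carbon-carbon double bond becomes a single bond. In the steps of one class the same bonds change and the same ones share an atom; the members have at most 10 non-hydrogen atoms.

Take the reactant, `[H]/N=[CH:4]/[O:5][C:3](C)=[C:7]=C`, one open-chain molecule, from its left end. C4 carries one hydrogen, is doubly bonded to a nitrogen with a hydrogen of its own, and is singly bonded to O5. O5 links C4 to C3. C3 carries a methyl group and opens a run of three carbons joined by two double bonds: C3 is doubly bonded to C7, and C7 is doubly bonded to a terminal methylene carbon. C7, the middle carbon of that run, carries no hydrogen, and this is the atom that C4 attaches to. In the same step C3-O5 rises to a double bond and C3-C7 drops to a single bond. At the saddle point, C4, O5, C3 and C7 form a ring of four atoms. The product, `[H]/N=[CH:4]/[C:7](=C)[C:3](C)=[O:5]`, is an isomer of the reactant with a new carbon-carbon bond: C7 now bears C4 and C3 beside its methylene group, and C3 is a ketone carbon with O5 as its carbonyl oxygen.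

Measured from the minimum at the reactant end of the path, the two barriers share one level, B3LYP-D3(BJ)/def2-SVP, which also gave geometries and harmonic frequencies; the gas counts as ideal, 1 atm, 298.15 K; in this class one molecule passes through the saddle point. A free energy of activation holds more than the electronic barrier: the changes in zero-point energy and thermal enthalpy, and the entropy change times minus the temperature. For this step the calculation gives 53.0 kcal/mol in electronic energy and 51.1 kcal/mol in free energy: its correction is -1.9 kcal/mol. -1.8 kcal/mol is the median correction over 79 of the class's steps, and -3.5 kcal/mol to -0.3 kcal/mol holds four in five of them; the step told here lies inside that range. For a further step of the class: its electronic barrier less 1.8 kcal/mol, margin 1.7 kcal/mol: enough in at least four of five counted steps. Applied here the rule yields 51.2 kcal/mol, the calculation 51.1 kcal/mol; that leaves 0.1 kcal/mol, which is inside the margin.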